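`C/[CH:2]=[CH:1]/[O:4][B:5](C)C.C[CH:8]=[O:9]`

A methyl group sits on C2 and another on C8 in `C/[CH:2]=[CH:1]/[O:4][B:5](C)C.C[CH:8]=[O:9]>>C[C@@H:2]([CH:1]=[O:4])[C@@H:8](C)[O:9][B:5](C)C`, and two further methyl groups sit on B5, which is joined to O4. C1 carries one hydrogen and is joined to O4, while C8 carries one hydrogen and is double-bonded to O9.

As drawn, from left to right, this step is an aldol addition of a boron enolate to an aldehyde over a ring of six in which boron passes from the enolate's oxygen to the aldehyde's.

As drawn, C2-C8 and B5-O9 form and O4-B5 breaks. C1-O4 rises to a double bond, while C2-C1 and O9-C8 each drop to a single bond. At the transition state the reacting atoms form a ring of six atoms in a chair.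

From these structures the forecaster reasoned that boron would hold O9 throughout the addition and would also be the leaving partner of O4. It expected charge to stay spread around the ring. The forecaster judged that the two methyl groups on boron would leave it acidic enough. It pictured a compact ring and expected that compactness to hold the barrier down. For the overall balance, the forecaster argued that a carbon-carbon sigma bond would replace a pi bond. It expected boron to end on an alkoxide oxygen and a carbonyl to return at C1 in place of the one consumed at C8. The forecaster concluded that the product should lie below the reactants.

One saddle point can carry several barriers, all correct, each tied to a kind of energy. In what follows, energies are given in electronic energy at ωB97M-V/def2-TZVP//B3LYP-D3(BJ)/def2-SVP in the gas phase, unless something else is named, and a barrier is counted from the separated molecules. The calculation gives this step a barrier in electronic energy above the separated molecules at ωB97M-V/def2-TZVP//B3LYP-D3(BJ)/def2-SVP in the gas phase that comes to 3.5 kcal/mol. The blind forecast of 6.0 kcal/mol for the barrier in electronic energy above the separated molecules at ωB97M-V/def2-TZVP//B3LYP-D3(BJ)/def2-SVP in the gas phase lies 2.5 kcal/mol over the calculated value.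

Next on the ladder stands a barrier in electronic energy with zero-point energy above the separated molecules at ωB97M-V/def2-TZVP//B3LYP-D3(BJ)/def2-SVP in the gas phase that comes to 6.3 kcal/mol. Going from electronic energy to electronic energy with zero-point energy at B3LYP-D3(BJ)/def2-SVP in the gas phase raises the barrier, counted from the separated molecules, by 2.8 kcal/mol. Enthalpy brings a barrier in enthalpy above the separated molecules at ωB97M-V/def2-TZVP//B3LYP-D3(BJ)/def2-SVP in the gas phase that comes to 4.8 kcal/mol. Free energy is the next kind, and here the saddle point carries a barrier in free energy (harmonic, 1 atm) above the separated molecules at ωB97M-V/def2-TZVP//B3LYP-D3(BJ)/def2-SVP in the gas phase that comes to 20.6 kcal/mol. Going from electronic energy to free energy (harmonic, 1 atm) at B3LYP-D3(BJ)/def2-SVP in the gas phase raises the barrier, counted from the separated molecules, by 17.1 kcal/mol.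

The treatment of low modes after Grimme gives each vibration an entropy between that of a harmonic oscillator and that of a free rotor, closer to the rotor the softer the vibration, while zero-point energy and enthalpy stay harmonic. That treatment yields a barrier in free energy (low modes after Grimme, 1 atm) above the separated molecules at ωB97M-V/def2-TZVP//B3LYP-D3(BJ)/def2-SVP in the gas phase that comes to 20.4 kcal/mol. Last comes the standard state, where the harmonic treatment yields a barrier in free energy (harmonic, 1 M) above the separated molecules at ωB97M-V/def2-TZVP//B3LYP-D3(BJ)/def2-SVP in the gas phase that comes to 18.7 kcal/mol. The low-mode treatment in that state yields a barrier in free energy (low modes after Grimme, 1 M) above the separated molecules at ωB97M-V/def2-TZVP//B3LYP-D3(BJ)/def2-SVP in the gas phase that comes to 18.5 kcal/mol.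

The step leads on to its product. The path closes with a reaction energy in electronic energy between the minima at the two ends of the path at ωB97M-V/def2-TZVP//B3LYP-D3(BJ)/def2-SVP in the gas phase that comes to -20.6 kcal/mol. The geometry method alone yields a reaction energy in electronic energy between the minima at the two ends of the path at B3LYP-D3(BJ)/def2-SVP in the gas phase that comes to -19.0 kcal/mol. The separated molecules show a reaction energy in electronic energy between the separate, relaxed molecules of the two sides at ωB97M-V/def2-TZVP//B3LYP-D3(BJ)/def2-SVP in the gas phase that comes to -25.4 kcal/mol. The blind forecast of -22.0 kcal/mol for the reaction energy in electronic energy between the separate, relaxed molecules of the two sides at ωB97M-V/def2-TZVP//B3LYP-D3(BJ)/def2-SVP in the gas phase lies 3.4 kcal/mol over the calculated value.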